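`CC(C)/[CH:7]=[S+:5]/[O-:2].C/[CH:9]=[CH:3]/c1ccoc1>>CC(C)[C@@H:7]1[S:5][O:2][C@H:9](C)[C@H:3]1c1ccoc1`

`CC(C)/[CH:7]=[S+:5]/[O-:2].CC/[CH:3]=[CH:9]/C>>CC[C@@H:3]1[C@@H:7](C(C)C)[S:5][O:2][C@H:9]1C`

As drawn, from left to right, either reaction is a 1,3-dipolar cycloaddition of a sulfine (a thiocarbonyl oxide) to an alkene.

One swap separates the two drawings: the group on C3 is a 3-furyl ring in the 3-furyl member and an ethyl chain in the ethyl member. The rest is the same in both. The dipole is the sulfine: C7 carries an isopropyl group and one hydrogen and is double-bonded to S5, and S5 carries O2, with a positive formal charge drawn on S5 and a negative one on O2. The alkene partner is drawn trans, with C3 double-bonded to C9 and a methyl group on C9. The furan ring is attached to C3 through a ring carbon one atom removed from the ring oxygen. In each reaction C7-C3 forms and O2-C9 forms. C7-S5 drops to a single bond. C3-C9 drops to a single bond. No bond breaks as drawn. The varied group sits directly on C3, a reacting atom, at one end of the new bond to C7. Each product is a saturated ring of five atoms, running C7, S5, O2, C9, C3, with no formal charges; it carries the isopropyl group on C7, the methyl group on C9 and the varied group on C3.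

Which barrier is the lower is said only for gaps over 1.0 kcal/mol; electronic energy and the level B3LYP-D3(BJ)/def2-SVP hold for every barrier here; a barrier means, for both members, the height above the separated molecules; both media are asked on one set of geometries, optimised in the gas phase. Each member's transition state is the endo one; the exo paths are not compared here. Endo and exo go by the alkene's methyl group here, and not by the group that is varied. In the gas phase the barrier is 6.9 kcal/mol for the 3-furyl member and 8.1 kcal/mol for the ethyl member: the 3-furyl member has the lower one, by 1.2 kcal/mol. In a conductor-like polarizable continuum model of toluene one finds a barrier of 8.4 kcal/mol for the 3-furyl member and of 8.9 kcal/mol for the ethyl member; with 0.5 kcal/mol between the two, the barriers are too close to call. From the gas phase to the conductor-like model of toluene the 3-furyl member's barrier moves by +1.5 kcal/mol and the ethyl member's by +0.8 kcal/mol; taken as the ethyl member's barrier less the 3-furyl member's, the gap is +1.2 kcal/mol in the gas phase and +0.5 kcal/mol in the conductor-like model of toluene, a move of 0.7 kcal/mol. Over 436 counted pairs, made of 356 reactions of this class, the same change of medium moves a barrier by 1.2 kcal/mol in the median and a pair's gap by 0.3 kcal/mol, sizes without sign; eight of ten gaps move by 0.6 kcal/mol or less; where the gap is called in the gas phase, in 297 pairs, the order holds in the conductor-like model of toluene in 272, turns in none and is too close to call in 25; this pair is among those counted. If a further pair of this class is in question, the gap in the gas phase stands for the gap in the conductor-like model of toluene, give or take 0.6 kcal/mol in eight cases of ten; the barriers themselves move at least twice as far: 1.2 kcal/mol in the median against 0.3 kcal/mol; what is counted is how the change of medium carries through a pair, not the error of the continuum model. This pair's own move of the gap, 0.7 kcal/mol, lies beyond the 0.6 kcal/mol of eight in ten; and the order that is called in the gas phase cannot be called in the conductor-like model of toluene.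

How often such an estimate holds was counted on some computed cases of the class; for further cases it may hold less often.

A basis as small as def2-SVP describes oxidised sulfur poorly. The gas-phase barriers are better taken from ωB97M-V/def2-TZVP, which on the same geometries gives 17.9 kcal/mol for the 3-furyl member and 18.7 kcal/mol for the ethyl member.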